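Question: which bonds form and break in the step `CCC[CH2:6][CH2:7][S@:5](C)=[O:1]>>CCC[CH:6]=[CH2:7].C[S:5][OH:1]`, and what reaction energy does it have? As drawn, from left to right, this step is a sulfoxide syn elimination. The reactant `CCC[CH2:6][CH2:7][S@:5](C)=[O:1]` is a sulfoxide: the sulfinyl group, S5 double-bonded to O1, stands on the methylene carbon C7 at the end of a pentyl chain. S5 also bears a methyl group and is drawn as a stereocentre. C6, the chain carbon next to C7, carries H6 and a propyl group. The product side holds two molecules. One is the alkene `[CH2:7]=[CH:6]CCC`, with its double bond between C6 and C7. The other is methanesulfenic acid, `C[S:5][OH:1]`, in which S5 and O1 are joined by a single bond and O1 carries the former H6. The H6-O1 bond is new on the product side. The H6-C6 bond is gone, and so is the C7-S5 bond. C6-C7 rises to a double bond. Both reaction energies are differences between the separate, relaxed molecules of the two sides, product side less reactant side; the level is B3LYP-D3(BJ)/def2-SVP in the gas phase, for geometries and harmonic frequencies too; the class is one in which one molecule becomes two. A correction of -3.2 kcal/mol leads from this step's reaction energy of 12.5 kcal/mol in electronic energy to 9.3 kcal/mol with zero-point energy. Every vibration keeps some energy even at absolute zero, its zero-point energy; one molecule ends as two, so some vibrations have turned into free motion, and the product side holds less zero-point energy. Class aside, over 8,144 computed steps in which one molecule becomes two, none larger than 24 non-hydrogen atoms, the corrections centre on a median of -3.8 kcal/mol, with four in five between -5.0 kcal/mol and -2.4 kcal/mol; for a step whose class is not counted, that gives: electronic reaction energy less 3.8 kcal/mol, margin 1.4 kcal/mol. Within the class, over 93 counted steps, the correction has its median at -2.9 kcal/mol; -3.2 kcal/mol to -2.5 kcal/mol holds four of five; the step told here stands at the lower end of that range. Knowing the class sharpens the estimate: take 2.9 kcal/mol off the electronic reaction energy of a further step to reach the one with zero-point energy, margin 0.4 kcal/mol (how far that range reaches from its median); both margins are on the correction between the two kinds of energy, neither on the level's own error. Here the rule by the count of molecules yields 8.7 kcal/mol and the calculation 9.3 kcal/mol: a gap of 0.6 kcal/mol, inside that rule's margin of 1.4 kcal/mol. Worked with the class's median, 12.5 kcal/mol less 2.9 kcal/mol comes to 9.6 kcal/mol, 0.3 kcal/mol from the computed 9.3 kcal/mol, inside the class's margin of 0.4 kcal/mol; here the class's rule comes nearer.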